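What happens to the cycloaddition of `[CH:8]#[N+:3][O-:4]` with `C=CC(=O)C(C)(C)C` when a chlorine atom takes the place of the hydrogen on C8, as in `[O-][N+]#CCl`? The hydrogen member runs as `[CH:8]#[N+:3][O-:4].CC(C)(C)C(=O)[CH:2]=[CH2:5]>>CC(C)(C)C(=O)[C@H:2]1[O:4][N:3]=[CH:8][CH2:5]1`, the chloro member as `Cl[C:8]#[N+:3][O-:4].CC(C)(C)C(=O)[CH:2]=[CH2:5]>>CC(C)(C)C(=O)[C@@H:2]1[O:4][N:3]=[C:8](Cl)[CH2:5]1`. In each, the two ends of the chain of C8, N3 and O4 attach to the alkene carbons: C8 attaches to the methylene end C5, and O4 attaches to C2. Two bonds form, C8-C5 and O4-C2, C5-C2 drops to a single bond, C8-N3 drops from a triple to a double bond, and the product carries a ring of five atoms. The tert-butyl ketone group on C2 is common to both members. The one change sits directly on C8, an atom that takes on a new bond, while O4, the other end of the chain, stands two bonds away from it. How high is the barrier with each group on C8? How far has the bond at C8 come at the transition state in each member, and how far the bond at O4? Where does each step end?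

The level is ωB97M-V/def2-TZVP//B3LYP-D3(BJ)/def2-SVP in the gas phase and the energies are given in electronic energy, unless something else is named; a barrier is counted from the separated molecules. Between the two members, the calculation finds that going from the hydrogen member to the chloro member lowers the barrier in electronic energy above the separated molecules at ωB97M-V/def2-TZVP//B3LYP-D3(BJ)/def2-SVP in the gas phase by 5.1 kcal/mol, from 10.1 kcal/mol to 5.0 kcal/mol.

The transition states come next. Bond orders are Wiberg bond orders in the IAO basis, at B3LYP-D3(BJ)/def2-SVP. The transition state is early in both members. In each, the reacting atoms form a ring of five atoms, and the ketone carbonyl is s-cis to the reacting C5-C2 double bond. The group that differs, hydrogen or chlorine, stands on C8. The bond to ask about next is C8-C5. In the optimised structures, C8-C5 at the transition state of the hydrogen member, 2.15 Å, is shorter than that bond at the transition state of the chloro member, 2.25 Å. In terms of bond order, the share of its change in bond order that C8-C5 has made at the transition state of the chloro member, 25%, is smaller than that at the transition state of the hydrogen member, 32%. The other new bond stands two bonds from the group. Turning to O4-C2, the two members are about the same in the O4-C2 distance and the share of its change in bond order that O4-C2 has made, all at the transition state.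

Where the step ends is the next point, with the ring closed in both members. For the finished ring, the reaction energy in electronic energy between the separate, relaxed molecules of the two sides at ωB97M-V/def2-TZVP//B3LYP-D3(BJ)/def2-SVP in the gas phase for the chloro member, -60.3 kcal/mol, is lower than that for the hydrogen member, -48.6 kcal/mol. A second pair of barriers comes with the geometries, and there the barrier in electronic energy above the separated molecules at B3LYP-D3(BJ)/def2-SVP in the gas phase for the chloro member, 0.0 kcal/mol, is lower than that for the hydrogen member, 5.1 kcal/mol. Does the C8-C5 distance at the transition state go along with the barrier here? In this pair the lower barrier in electronic energy above the separated molecules at ωB97M-V/def2-TZVP//B3LYP-D3(BJ)/def2-SVP in the gas phase goes with the longer C8-C5 distance at the transition state.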